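The question is what changes between the reacting atoms of `[Cl:8][C:3][Cl:9].CN(C)C(=O)[C:6]#[C:7]c1ccccc1>>CN(C)C(=O)[C:6]1=[C:7](c2ccccc2)[C@@:3]1([Cl:8])[Cl:9]` and how high the barrier of this step stands. The carbene carbon C3 carries two chlorine atoms, Cl8 and Cl9, and nothing else: it has two bonds, no hydrogen and no carbon neighbour. The alkyne carbons C6 and C7 are joined by a triple bond, and each has one substituent. On C6 sits the dimethylamide group, attached through its carbonyl carbon; the carbonyl carbon also bears a doubly bonded oxygen and a nitrogen with two methyl groups. On C7 sits a phenyl ring, attached directly. Neither alkyne carbon bears a hydrogen, and the two ends of the triple bond differ in what they carry. As drawn, from left to right, this step is an addition of a singlet carbene to an alkyne (a cyclopropene forms). Two bonds form, both from the same carbon: C3-C6 and C3-C7. C3 is thereby joined to both ends of the alkyne, and the link between those ends remains: C6-C7 is a triple bond on the left of the reaction and a double bond on the right. Cl8 and Cl9 stay on C3 as drawn, and no bond breaks. The dimethylamide group and the phenyl ring are drawn unchanged. New in the product is a three-membered ring of C3, C6 and C7, in which C3 now has four bonds, two to chlorine and two to ring carbons. Counted from the complex of the two partners: electronic energies, gas phase, geometries from B3LYP-D3(BJ)/def2-SVP throughout. Counted from the separated molecules this step's barrier at M06-2X/def2-TZVP is 0.8 kcal/mol: the two first bind to a complex 4.8 kcal/mol below them, and it is from that complex that the climb to the saddle point starts; so the barriers here count from it. Between M06-2X/def2-TZVP and ωB97M-V/def2-TZVP this step's barrier moves by +0.4 kcal/mol: from 5.6 kcal/mol to 6.0 kcal/mol. That move has a median of +0.9 kcal/mol in its class (111 steps computed alike) and runs from +0.4 kcal/mol to +1.6 kcal/mol in eight of ten: this step lies at the lower edge of that span. The barrier at M06-2X/def2-TZVP with the class's median added came within 0.7 kcal/mol of the barrier at ωB97M-V/def2-TZVP in eight of ten or more of these steps: allow for as much on a next step of the class. For this step the sum is 6.5 kcal/mol and the barrier at ωB97M-V/def2-TZVP 6.0 kcal/mol: 0.5 kcal/mol apart, within the allowance; taken as it is, the barrier at M06-2X/def2-TZVP misses that at ωB97M-V/def2-TZVP by 0.4 kcal/mol; this step is itself among the 111 steps counted.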